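`C[C:1](=O)[NH:2]/[C:8](O)=[N:7]/O`

Two bonds carry this step. C1-N7 forms and N2-C1 breaks, so the acetyl carbon C1 leaves one nitrogen and arrives at the other. In the reactant `C[C:1](=O)[NH:2]/[C:8](O)=[N:7]/O` C1 sits on N2, which also bears a hydrogen and is joined to C8. In the product `[H]/[N:2]=[C:8](\O)[N:7](O)[C:1](C)=O` C1 sits on N7, the nitrogen that carries the hydroxyl group.

What happens to the atoms in between? C8 links N2 and N7 in both structures and keeps its own hydroxyl group. As drawn, N2-C8 rises to a double bond and C8-N7 drops to a single bond. The double bond at C8 therefore changes sides as the acetyl group moves across.

What does the saddle point look like? C1 has to be in touch with both nitrogens while C8 still bridges them. The reacting atoms C1, N2, C8 and N7 form a ring of four atoms at the saddle point.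

How high is the climb through such a ring, and how far does the number move when the level changes? An energy needs its convention, and it is this one: the level is B3LYP-D3(BJ)/def2-SVP in the gas phase and the energies are given in electronic energy, unless something else is named; a barrier is counted from the minimum at the reactant end of the path. The saddle point and the minima on both sides were optimised at that level, and every other level is a single point on those geometries.

What does the geometry's own level give? The calculation gives a 42.1 kcal/mol barrier in electronic energy above the minimum at the reactant end of the path at B3LYP-D3(BJ)/def2-SVP in the gas phase.

What do the other levels give for the barrier? With the same functional and basis set, minus the D3(BJ) term, the calculation gives a 42.9 kcal/mol barrier in electronic energy above the minimum at the reactant end of the path at B3LYP/def2-SVP//B3LYP-D3(BJ)/def2-SVP in the gas phase. The next functional comes with another basis set, and there the calculation gives a 42.8 kcal/mol barrier in electronic energy above the minimum at the reactant end of the path at M06-2X/def2-TZVP//B3LYP-D3(BJ)/def2-SVP in the gas phase. With the third functional it gives a 41.4 kcal/mol barrier in electronic energy above the minimum at the reactant end of the path at ωB97M-V/def2-TZVP//B3LYP-D3(BJ)/def2-SVP in the gas phase.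

Where does the product end of the path lie against the reactant end? At the geometry's own level the calculation gives a reaction energy of -0.5 kcal/mol in electronic energy between the minima at the two ends of the path at B3LYP-D3(BJ)/def2-SVP in the gas phase. The first single point yields a reaction energy of 0.6 kcal/mol in electronic energy between the minima at the two ends of the path at B3LYP/def2-SVP//B3LYP-D3(BJ)/def2-SVP in the gas phase. Then come a reaction energy of 0.5 kcal/mol in electronic energy between the minima at the two ends of the path at M06-2X/def2-TZVP//B3LYP-D3(BJ)/def2-SVP in the gas phase and a reaction energy of 0.8 kcal/mol in electronic energy between the minima at the two ends of the path at ωB97M-V/def2-TZVP//B3LYP-D3(BJ)/def2-SVP in the gas phase.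

How does each barrier stand against that of the geometry's own level? Going from B3LYP-D3(BJ)/def2-SVP to B3LYP/def2-SVP//B3LYP-D3(BJ)/def2-SVP, in electronic energy in the gas phase, moves the barrier, counted from the minimum at the reactant end of the path, by 0.9 kcal/mol, which counts as about the same. Going from B3LYP-D3(BJ)/def2-SVP to M06-2X/def2-TZVP//B3LYP-D3(BJ)/def2-SVP, in electronic energy in the gas phase, moves the barrier, counted from the minimum at the reactant end of the path, by 0.7 kcal/mol, which counts as about the same. Going from B3LYP-D3(BJ)/def2-SVP to ωB97M-V/def2-TZVP//B3LYP-D3(BJ)/def2-SVP, in electronic energy in the gas phase, moves the barrier, counted from the minimum at the reactant end of the path, by 0.7 kcal/mol, which counts as about the same.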